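Problem. Take the step `[H]/N=[CH:7]\[CH:6](C(=C)C)[NH:8][NH2:5]>>[H]/[N:8]=[CH:6]/C(=C)C.[H]/N=[CH:7]\[NH2:5]`, in which one molecule gives two. How high is the barrier above the reactant, and which of N5-C7 and C6-C7 has come further at the transition state? The answer is wanted in the following convention. The RGD1 data set gives the saddle point and the energies: electronic energies at B3LYP-D3/TZVP in the gas phase, each side as the set optimised it, each molecule on its own. Ours, on the set's geometries, are the bond orders (Wiberg, IAO basis) and the IAO charges, at B3LYP-D3(BJ)/def2-SVP. The set assigned the saddle point to this reaction with a trained classifier, and it reports no path followed from it at a DFT level.

Solution. What has to be known at the start is which bonds change, and the drawn structures say it. In the reactant C6 carries the isopropenyl group, the imine carbon C7 and the hydrazine nitrogen N8, which in turn bears the amino nitrogen N5. In the products N5 sits on C7, and C6 and N8 share a double bond. So N5-C7 forms, while C6-C7 breaks and N8-N5 breaks. The reacting atoms C7, C6, N8 and N5 form a ring of four atoms at the transition state.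

What would one anticipate without a computer? The forecaster reasoned that orbital overlap in a four-centre array is poor. It reasoned that the weakness of the nitrogen-nitrogen bond and the electrophilic imine carbon should ease the climb. The forecaster thought that breaking a carbon-carbon bond alongside the rest should keep it costly all the same. It expected N8-N5 to be stretched, helped by repulsion between the lone pairs. C6-C7 was expected to be stretched further, since the forecaster judged that it carries the greatest electron reorganisation.

How high, then? The calculation finds a 65.7 kcal/mol barrier above the reactant. The blind forecast of 45.0 kcal/mol for the barrier came out 20.7 kcal/mol too low. What lies on the other side? The products stand at a -18.9 kcal/mol reaction energy. The way back faces a reverse barrier of 84.6 kcal/mol above the separate products.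

How long are the three bonds at the saddle point? The optimised structure has N5-C7 at 1.55 Å and C6-C7 at 1.80 Å and N8-N5 at 1.82 Å at the transition state. On the carbon-carbon bond: the forecast of 2.10 Å for C6-C7 came out 0.30 Å too long. As for the bond between the two nitrogens, the forecast of 1.90 Å for N8-N5 came out 0.08 Å too long, which counts as a hit.

How far has each bond of the question come? In shares of bond order, N5-C7 has made 69% of its change in bond order, and C6-C7 has made 38% of its change in bond order. At the transition state, C6-C7 is less advanced than N5-C7.

Answer: a barrier of 65.7 kcal/mol above the reactant at B3LYP-D3/TZVP; N5-C7 further along than C6-C7 at the transition state.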